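Which bonds change in `C[N-:1][N+:7]#[C:2]C(F)(F)F.COC(=O)[C:4]#[N:6]>>COC(=O)[c:4]1[n:1](C)[n:7][c:2](C(F)(F)F)[n:6]1`, and how high is its barrier? The ring of reacting atoms at the saddle point has five members: N1, N7, C2, N6 and C4. As drawn, from left to right, this step is a 1,3-dipolar cycloaddition of a nitrile imine to a nitrile. The nitrile imine has three reacting atoms: N1, with a formal negative charge and a methyl group; N7, with a formal positive charge; and C2, which bears a trifluoromethyl group. A single bond joins N1 to N7, and a triple bond joins N7 to C2. In the nitrile, a triple bond joins C4 to N6; C4 bears the methyl ester group, and N6 is the terminal atom. Two bonds form: C2-N6 joins the carbon of the imine to the nitrogen of the nitrile, and N1-C4 joins the methylated nitrogen to the carbon of the nitrile. In a drawing of the product with localised bonds, C2-N7 drops to a double bond and N6-C4 drops to a double bond. The new bonds close a neutral triazole ring, in which N1 bears the methyl group, C2 the trifluoromethyl group and C4 the ester group. The two barriers are taken from the separated molecules; one level serves throughout, B3LYP-D3(BJ)/def2-SVP, for geometries and harmonic frequencies too; free energies are for ideal gases at 1 atm each, 298.15 K; in this class two molecules meet at the saddle point. A free energy of activation holds more than the electronic barrier: the changes in zero-point energy and thermal enthalpy, and the entropy change times minus the temperature. This step's barrier is 2.2 kcal/mol in electronic energy and 13.4 kcal/mol in free energy: a correction of +11.2 kcal/mol. By itself the entropy term is +10.8 kcal/mol: two molecules that moved freely are one unit at the saddle point, and that motion is now vibration. Among 39 steps of this class the correction runs from +12.2 kcal/mol to +14.0 kcal/mol in four cases of five, with +13.2 kcal/mol as its median; the step told here lies under that range. Adding 13.2 kcal/mol to the electronic barrier of each of these steps gave the one in free energy to within 1.0 kcal/mol in at least four cases in five: the margin to keep. This step's own sum, 15.4 kcal/mol, misses the computed 13.4 kcal/mol by 2.0 kcal/mol: outside the margin.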